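The bonds to be made and changed, named by their labelled atoms, are read off this reaction: `CC(=O)[CH:4]=[N+:7]=[N-:5].C/[N:6]=[CH:3]/CC(F)F>>CC(=O)[C@@H:4]1[N:7]=[N:5][N:6](C)[C@H:3]1CC(F)F`. The step drawn here, read from left to right, is a 1,3-dipolar cycloaddition of a diazo compound to an imine. Two bonds form, C4-C3 and N5-N6. C4-N7 drops to a single bond, and C3-N6 drops to a single bond. The diazo compound carries on C4 one hydrogen and an acetyl group, and its chain of C4, N7 and N5 bears a formal positive charge on N7 and a formal negative charge on N5. The imine has a methyl group on N6, while C3 bears one hydrogen and a methylene carbon that carries a difluoromethyl end; as drawn, the methyl group and that chain stand on opposite sides of the double bond between C3 and N6. The new ring of the product has five members, C4, N7, N5, N6 and C3, and no formal charge remains on N7 or N5. C4 and C3 each become a stereocentre, with the configuration given in the drawing. At the saddle point the carbonyl group on C4 is s-cis, its oxygen on the same side of its bond to C4 as the double bond C4-N7. The geometries are those optimised in the gas phase, and a solvent model enters by single-point energies on them; all barriers rest on electronic energies from B3LYP-D3(BJ)/def2-SVP; the zero of every barrier is the separated molecules. In a conductor-like polarizable continuum model of acetonitrile this step's barrier is 20.3 kcal/mol; in the SMD (solvation model based on density) continuum model of acetonitrile it is 19.3 kcal/mol, and the shift is -1.0 kcal/mol. Looking at all 65 counted steps of this class, the median of the shifts is -0.9 kcal/mol, and -1.5 kcal/mol to -0.4 kcal/mol is the span of eight in ten; this step belongs to those counted and lies within that span. With a further step of the class in view, take 0.9 kcal/mol off its barrier in the conductor-like model of acetonitrile to estimate the one in the SMD model of acetonitrile; that estimate has a margin of 0.6 kcal/mol, the span's greatest distance from the median; the margin speaks of the shift alone and leaves open whether either model is right; with 0.6 kcal/mol of margin on 0.9 kcal/mol, eight cases of ten share the sign of the shift, while its size runs from -1.5 kcal/mol to -0.4 kcal/mol. For the step at hand, 20.3 kcal/mol less 0.9 kcal/mol gives 19.4 kcal/mol, and the calculation in the SMD model of acetonitrile has 19.3 kcal/mol; the two lie 0.1 kcal/mol apart, inside the margin; with nothing taken off the gap would be 1.0 kcal/mol.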